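What becomes of these two small molecules when they meet, and which of their bonds change?

The groups on the reacting atoms can be read straight off the drawn reaction: `[CH:1]#[N+:3][NH-:2].CC/[CH:4]=[CH:8]\C>>CC[C@H:4]1[NH:2][N:3]=[CH:1][C@H:8]1C`. The step drawn here, read from left to right, is a 1,3-dipolar cycloaddition of a nitrile imine to an alkene.

The nitrile imine `[CH:1]#[N+:3][NH-:2]` is a chain of three heavy atoms. At one end stands the carbon C1, which bears one hydrogen and is triply bonded to N3. The central atom N3 carries the formal positive charge and bears no hydrogen. At the other end, N2 carries the formal negative charge and bears one hydrogen. The molecule as a whole is neutral, and neither end of the chain has a carbon substituent.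

The alkene `CC/[CH:4]=[CH:8]\C` is drawn as the cis isomer. C4 bears the ethyl group and one hydrogen, and C8 bears the methyl group and one hydrogen. No bond inside the ethyl or methyl group changes.

Five atoms react: three from the chain and two from the alkene. Each end of the chain is joined to one alkene carbon, C1 to C8 and N2 to C4, so two bonds form, C1-C8 and N2-C4. The alkene's C8-C4 drops to a single bond. C1-N3, a triple bond as drawn in the nitrile imine, is a double bond in the product.

The product `CC[C@H:4]1[NH:2][N:3]=[CH:1][C@H:8]1C` is a pyrazoline with a new five-membered ring. It carries no formal charges, N2 keeps its hydrogen, and the ring carbons C4 and C8 are now stereocentres bearing the ethyl and methyl groups.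

In this class two molecules meet at the saddle point; level, geometries and harmonic frequencies: B3LYP-D3(BJ)/def2-SVP, gas phase; both barriers count from the separated molecules. Zero-point energy is what a molecule's vibrations keep at absolute zero; a barrier takes in its change from starting point to saddle point. A correction of +1.3 kcal/mol leads from 6.2 kcal/mol in electronic energy to 7.5 kcal/mol with zero-point energy. In the 176 reactions counted for this class the median correction is +1.4 kcal/mol, four in five from +0.8 kcal/mol to +1.6 kcal/mol. What to try on a further reaction of the class: add 1.4 kcal/mol, allow a margin of 0.6 kcal/mol; at least four cases in five stayed inside that. Here: 7.6 kcal/mol by the sum, 7.5 kcal/mol by the calculation: 0.1 kcal/mol apart, inside the margin.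

How often such an estimate holds was counted on some computed cases of the class; for further cases it may hold less often.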